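`C/[CH:4]=[CH:8]/[CH:5]=[CH:7]/Cl.N#Cc1cccc([CH:1]=[O:9])c1`

We start with the groups on the atoms that will react. One partner is a chain of four carbons: C4 carries a methyl group, C7 carries a chlorine, and C8 and C5 stand between them. In the other partner C1 is the aldehyde carbon, double-bonded to O9, and it carries a benzene ring with a cyano group in the meta position. We draw the step as `C/[CH:4]=[CH:8]/[CH:5]=[CH:7]/Cl.N#Cc1cccc([CH:1]=[O:9])c1>>C[C@@H:4]1[CH:8]=[CH:5][C@H:7](Cl)[C@@H:1](c2cccc(C#N)c2)[O:9]1`. Two new bonds form, C7-C1 and C4-O9, and the product has a ring of six atoms. C5-C8 rises to a double bond, and C1-O9, C4-C8 and C5-C7 drop to single bonds.

As drawn, from left to right, this step is a hetero-Diels-Alder reaction of a diene with a heterodienophile.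

Before any number goes on the board, we retell what the structures suggested to a forecaster. The forecaster reasoned that the cyano group would sharpen the electrophilicity of the aldehyde carbon. It reasoned that the methyl group would donate only a little. The forecaster judged the diene weakly nucleophilic, with the chlorine on C7 withdrawing. The forecaster concluded that these opposing effects would fix the height of the barrier. For the energy of the whole step, the forecaster reasoned that a new carbon-oxygen single bond would only partly repay the loss of a strong carbonyl pi bond.

Now we need a convention. Unless something else is named, an energy here is an electronic energy at ωB97M-V/def2-TZVP on geometries from B3LYP-D3(BJ)/def2-SVP in the gas phase and a barrier is counted from the separated molecules. This step's numbers are for its exo transition state, which lies above the endo one.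

The calculation finds a barrier that comes to 22.8 kcal/mol above the separated molecules, in electronic energy at ωB97M-V/def2-TZVP//B3LYP-D3(BJ)/def2-SVP in the gas phase. The blind forecast of 32.0 kcal/mol for the barrier in electronic energy above the separated molecules at ωB97M-V/def2-TZVP//B3LYP-D3(BJ)/def2-SVP in the gas phase proved 9.2 kcal/mol too high.

Next on our board goes a barrier that comes to 24.5 kcal/mol above the separated molecules, in electronic energy with zero-point energy at ωB97M-V/def2-TZVP//B3LYP-D3(BJ)/def2-SVP in the gas phase.

The enthalpy of activation is the heat content of the saddle point minus that of the reactants, with vibrational energy and the pressure-volume term counted in. For this step we write a barrier that comes to 23.6 kcal/mol above the separated molecules, in enthalpy at ωB97M-V/def2-TZVP//B3LYP-D3(BJ)/def2-SVP in the gas phase.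

Now the free energy, where we write down a barrier that comes to 38.0 kcal/mol above the separated molecules, in free energy (harmonic, 1 atm) at ωB97M-V/def2-TZVP//B3LYP-D3(BJ)/def2-SVP in the gas phase. For the low modes we have a barrier that comes to 39.0 kcal/mol above the separated molecules, in free energy (low modes after Grimme, 1 atm) at ωB97M-V/def2-TZVP//B3LYP-D3(BJ)/def2-SVP in the gas phase. The standard state comes at the end of the list, with a barrier that comes to 36.1 kcal/mol above the separated molecules, in free energy (harmonic, 1 M) at ωB97M-V/def2-TZVP//B3LYP-D3(BJ)/def2-SVP in the gas phase beside a barrier that comes to 37.1 kcal/mol above the separated molecules, in free energy (low modes after Grimme, 1 M) at ωB97M-V/def2-TZVP//B3LYP-D3(BJ)/def2-SVP in the gas phase.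

So far, every count has started from the separated molecules. The two partners also form a complex, and that gives us a second zero. From it we read a barrier that comes to 27.6 kcal/mol above the complex of the two partners, in electronic energy at ωB97M-V/def2-TZVP//B3LYP-D3(BJ)/def2-SVP in the gas phase. The free-energy counterpart is a barrier that comes to 30.2 kcal/mol above the complex of the two partners, in free energy (low modes after Grimme, 1 M) at ωB97M-V/def2-TZVP//B3LYP-D3(BJ)/def2-SVP in the gas phase. Counted from the complex of the two partners the barrier in electronic energy at B3LYP-D3(BJ)/def2-SVP in the gas phase is 7.4 kcal/mol higher than counted from the separated molecules. One caution: in a basis of this size each partner borrows the other's basis functions once the two are close, which lowers the complex and the transition state by a few kcal/mol against the separated molecules (basis-set superposition).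

Now the far end of the path. The blind forecast of -15.0 kcal/mol for the reaction energy in electronic energy between the separate, relaxed molecules of the two sides at ωB97M-V/def2-TZVP//B3LYP-D3(BJ)/def2-SVP in the gas phase proved 11.0 kcal/mol too high. We record a -26.0 kcal/mol reaction energy between the separate, relaxed molecules of the two sides, in electronic energy at ωB97M-V/def2-TZVP//B3LYP-D3(BJ)/def2-SVP in the gas phase. We also have a -21.2 kcal/mol reaction energy between the minima at the two ends of the path, in electronic energy at ωB97M-V/def2-TZVP//B3LYP-D3(BJ)/def2-SVP in the gas phase. Beside it stands a -16.3 kcal/mol reaction energy between the minima at the two ends of the path, in electronic energy at B3LYP-D3(BJ)/def2-SVP in the gas phase.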